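A: The first reaction is `[H]/[O+]=[C-:8]/[CH:9]=C\N>>NC=[C:9]=[CH:8]O`, and the second reaction is `C[C:13]1([N:3]=[CH2:1])[O:10][CH:6]1[C:5]#N>>C/[C:13](=[N:3]/[CH2:1][C:5]#N)[CH:6]=[O:10]`.

B: How close do the barriers of the hydrogen shift along the amino-bearing chain and of the cyano group's transfer out of the three-membered ring lie, in electronic energy and in free energy alike?

A: Start from the reactant of the first reaction. It is an open chain of five heavy atoms: an oxygen, then C8, then C9, then one further carbon, then an amino nitrogen. The oxygen carries a formal plus charge and one hydrogen, and a double bond joins it to C8. C8 carries a formal minus charge and no hydrogen.

B: Put H9 into that drawing.

A: H9 stands on C9, and C9 is double-bonded to the carbon that bears the amino group. In the product the former H9 stands on C8. C8-H9 forms and C9-H9 breaks in the same step, and H9 moves between two neighbouring carbons. The reacting atoms C8, C9 and H9 form a ring of three atoms at the transition state.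

B: C8-C9 is drawn as a single bond in the reactant.

A: C8-C9 rises to a double bond, and the bond from C8 to the oxygen drops to a single bond. The product has C9 between two double bonds, a hydroxyl group on C8 and the amino group unchanged at the other end. The heavy atoms keep their sequence along the chain. Both formal charges of the reactant are absent from the product.

B: Now the cyano group of the second reaction.

A: Its reactant holds a three-membered ring of C13, O10 and C6. C13 bears a methyl group and N3, and N3 is double-bonded to the methylene carbon C1. C6 bears one hydrogen and the cyano group, attached through its carbon C5.

B: C1 stands three bonds away from C6, along the path through C13 and N3.

A: C6-C5 breaks and C1-C5 forms, and the cyano group moves from C6 to C1. C13-O10 breaks, and the ring opens. C6-O10 rises to a double bond, C13-N3 rises to a double bond, and C1-N3 drops to a single bond. All of these belong to the same step, and the reacting atoms form a ring of six atoms at the transition state.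

B: Read the product from C1, with the cyano group on it.

A: C1 is now a methylene carbon between the cyano group and N3. N3 is double-bonded to C13, and C13 bears the methyl group and C6. C6 keeps its hydrogen and ends double-bonded to O10. New at the end are the carbon-oxygen double bond at C6 and the link from C1 to the cyano group. The triple bond inside the cyano group stands unchanged on both sides.

A: Between the hydrogen shift and the cyano transfer, one or more of the bonds that form or break in the first reaction end at a hydrogen atom, in the second reaction none does; both start from one molecule and end as one; the two are paired because their electronic barriers lie within 5.0 kcal/mol, their heavy atoms within three, they share no molecule and are not of one class.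

B: The reactant of the first reaction carries formal charges and no ring; the reactant of the second reaction carries a three-membered ring and no formal charge.

A: Both reactions move a group from one atom to another, and both end in an open chain. The moving group is a lone hydrogen in the first reaction and the cyano group in the second reaction. In the chain with H9, hydrogens sit on the oxygen, on C9, on the carbon beside the amino group and on the amino nitrogen. Around the ring with O10, hydrogens sit on the methyl group, on C1 and on C6, and each stays on its carbon.

A: Each barrier is counted from the minimum at the reactant end of the path; all stand at ωB97M-V/def2-TZVP on geometries from B3LYP-D3(BJ)/def2-SVP in the gas phase. Temperature 298.15 K; zero-point and thermal terms from a frequency calculation at B3LYP-D3(BJ)/def2-SVP. From electronic energy to free energy, the first reaction's barrier in kcal/mol reads 48.6 (electronic energy), 45.2 (zero-point energy added), 45.2 (enthalpy), 45.1 (free energy, harmonic, 1 atm), 45.1 (free energy, low modes after Grimme, 1 M). The barrier of the second reaction, kind by kind, in kcal/mol: 48.4 (electronic energy), 46.2 (with zero-point energy), 46.4 (enthalpy), 45.8 (free energy, harmonic, 1 atm), 46.0 (free energy, low modes after Grimme, 1 M). A move of the standard state from 1 atm to 1 M changes neither free-energy barrier: one species goes in and one saddle point comes out in each reaction. The low modes' treatment after Grimme moves the first reaction's barrier by 0.0 and the second's by +0.2 kcal/mol in the last step, apart from the standard state. In electronic energy and in free energy (low modes after Grimme, 1 M) alike the two barriers lie within 1.0 kcal/mol of each other. Step by step, the first reaction's barrier less the second's changes by -1.2 with zero-point energy, by -0.2 on the way to enthalpy, by +0.5 on the way to free energy and by -0.2 kcal/mol in the last step: together -1.1 kcal/mol, from +0.2 kcal/mol in electronic energy to -0.9 kcal/mol in free energy (low modes after Grimme, 1 M); a plus raises the first reaction's barrier against the second's. The largest of the four parts is that of zero-point energy; among pairs of this kind (a hydrogen at the changing bonds in one reaction alone; both from one molecule to one) chosen as this one is, computed alike, in which one step leads at all, it is that step in 74 of every 100. With zero-point energy the first reaction's barrier changes by -3.4 and the second reaction's by -2.2 kcal/mol: the lower step is the first reaction's.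

B: C9-H9 joins H9 to C9, the chain carbon between C8 and the carbon that bears the amino group.

A: The drawings show five bonds to hydrogen at the start of the first reaction and six at the start of the second. The first reaction has five modes above 2,500 cm-1 in the reactant and four at the saddle point; the second has six and six; in both the first count equals the number of bonds to hydrogen atoms; the first reaction has one such mode fewer at its saddle point and one bond to hydrogen that breaks, C9-H9; the second reaction has none fewer and none that breaks. The modes above 2,500 cm-1 move the first reaction's barrier by -4.5 and the second's by -0.3 kcal/mol: the first reaction's part is the lower; all other modes together move the first's by +1.1 and the second's by -1.9 kcal/mol. As in 79 of 100 pairs of this kind, the reaction with a hydrogen among the atoms whose bonds form or break has the lower zero-point step; this share is counted over all pairs of the kind, and asks only which zero-point step is the lower. The modes above 2,500 cm-1 are the stretches of the bonds to hydrogen; in the first reaction the hydrogen whose bond breaks has no such stretch at the saddle point, and that stretch's zero-point energy comes off the barrier; of the gap of 4.2 kcal/mol that the modes above 2,500 cm-1 put between the two zero-point steps, all other modes together close 3.0 kcal/mol again.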